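`CCC[C:4](=[O:5])/[CH:8]=[CH:1]\[O:6][Si:3](C)(C)C`

O5-Si3 forms and O6-Si3 breaks in `CCC[C:4](=[O:5])/[CH:8]=[CH:1]\[O:6][Si:3](C)(C)C>>CCC/[C:4]([O:5][Si:3](C)(C)C)=[CH:8]/[CH:1]=[O:6]`. The step drawn here, read from left to right, is a 1,5-shift of a silyl group between the two oxygens of a silyl enol ether of a 1,3-dicarbonyl compound.

The reactant, `CCC[C:4](=[O:5])/[CH:8]=[CH:1]\[O:6][Si:3](C)(C)C`, carries a propyl chain and a carbonyl oxygen, O5, on C4. C4 is joined to C8, C8 and C1 are joined by a double bond, and C1 bears O6, which holds Si3 with its three methyl groups. C8 and C1 each carry one hydrogen, and C4 and O6 stand cis across that double bond. The product, `CCC/[C:4](=[CH:8]/[CH:1]=[O:6])[O:5][Si:3](C)(C)C`, is an aldehyde at C1 and a silyl enol ether at C4. Si3 passes from O6 to O5. O5-C4 drops to a single bond and C4-C8 rises to a double bond. C8-C1 drops to a single bond and C1-O6 rises to a double bond. In the product, O5 and C1 stand cis across C4-C8.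

No structure was relaxed in a solvent model: each such model acts on the gas-phase geometries as they are; each barrier stands above the reactant at its lowest located minimum; one level serves throughout, B3LYP-D3(BJ)/def2-SVP, and the energies are electronic. In a conductor-like polarizable continuum model of acetonitrile this step's barrier is 10.6 kcal/mol; in the SMD (solvation model based on density) continuum model of acetonitrile it is 10.3 kcal/mol, a shift of -0.3 kcal/mol with the change of model. In the class as counted, 171 steps, this change of model moves the barrier by -0.2 kcal/mol in the median; -0.3 kcal/mol to -0.2 kcal/mol covers eight of ten steps; this step is one of the counted; it lies at the lower edge of that span. When a further step of the class is taken up, take 0.2 kcal/mol off its barrier in the conductor-like model of acetonitrile to estimate the one in the SMD model of acetonitrile; the margin on that is 0.1 kcal/mol, the farthest that the span runs from its median; such a margin leaves each model's own error aside. Carried out on this step, the rule gives 10.6 kcal/mol less 0.2 kcal/mol, that is 10.4 kcal/mol, while the SMD model of acetonitrile gives 10.3 kcal/mol, a distance of 0.1 kcal/mol, inside the margin; without the 0.2 kcal/mol of the rule the gap is 0.3 kcal/mol.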